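`CCC(CC)[S@@H+:8][Si-:9](C)C`

You ask: when someone quotes "the barrier" of a step, which number do they mean, and is there only one?

Let us take a concrete case and start from the drawing. On the left, sulfur S8 carries a carbon bearing two ethyl groups, a hydrogen H8 and a positive formal charge. Bonded to it is silicon Si9, with two methyl groups and a negative formal charge. Here is the step as drawn: `CCC(CC)[S@@H+:8][Si-:9](C)C>>CCC(CC)[S:8][SiH:9](C)C`. On the right, both formal charges are gone and the former H8 stands on Si9. In the same step the Si9-H8 bond forms and the S8-H8 bond breaks.

As drawn, from left to right, this step is a shift of a hydrogen from sulfur to silicon in the Lewis adduct of a silylene with a single thiol molecule, the second half of the insertion into the S-H bond, computed in the gas phase.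

Now your question becomes concrete. How high is the saddle point between these two structures? Does that height change with the kind of energy we quote? And what happens once a free energy brings its own choices?

We need a convention before any energy can be quoted. Here the level is ωB97M-V/def2-TZVP//B3LYP-D3(BJ)/def2-SVP in the gas phase, energies are told in electronic energy and a barrier is measured from the reactant at its lowest located minimum, save where something else is named.

On that footing, the calculation finds a barrier that comes to 13.5 kcal/mol above the reactant at its lowest located minimum, in electronic energy at ωB97M-V/def2-TZVP//B3LYP-D3(BJ)/def2-SVP in the gas phase. That is our starting number, and each further kind of energy is a new rung on the ladder.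

The next rung is a barrier that comes to 11.6 kcal/mol above the reactant at its lowest located minimum, in electronic energy with zero-point energy at ωB97M-V/def2-TZVP//B3LYP-D3(BJ)/def2-SVP in the gas phase. The same move also has a shift attached: at B3LYP-D3(BJ)/def2-SVP in the gas phase, electronic energy with zero-point energy in place of electronic energy lowers the barrier, counted from the reactant at its lowest located minimum, by 1.9 kcal/mol.

Then comes a barrier that comes to 11.3 kcal/mol above the reactant at its lowest located minimum, in enthalpy at ωB97M-V/def2-TZVP//B3LYP-D3(BJ)/def2-SVP in the gas phase. Its shift can be stated as well: at B3LYP-D3(BJ)/def2-SVP in the gas phase, enthalpy in place of electronic energy lowers the barrier, counted from the reactant at its lowest located minimum, by 2.2 kcal/mol.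

Free energy is the next rung, and there the computed value is a barrier that comes to 11.8 kcal/mol above the reactant at its lowest located minimum, in free energy (harmonic, 1 atm) at ωB97M-V/def2-TZVP//B3LYP-D3(BJ)/def2-SVP in the gas phase. Its low modes can be handled in another way, and that version comes out as a barrier that comes to 11.8 kcal/mol above the reactant at its lowest located minimum, in free energy (low modes after Grimme, 1 atm) at ωB97M-V/def2-TZVP//B3LYP-D3(BJ)/def2-SVP in the gas phase.

One choice remains. The standard state of a free energy names the reference condition at which each species is counted, and for a dissolved species that condition is a fixed concentration. Under the concentration convention, this step has a barrier that comes to 11.8 kcal/mol above the reactant at its lowest located minimum, in free energy (harmonic, 1 M) at ωB97M-V/def2-TZVP//B3LYP-D3(BJ)/def2-SVP in the gas phase. The alternative treatment of the low modes gives a barrier that comes to 11.8 kcal/mol above the reactant at its lowest located minimum, in free energy (low modes after Grimme, 1 M) at ωB97M-V/def2-TZVP//B3LYP-D3(BJ)/def2-SVP in the gas phase.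

So, when you read "the barrier", look for the kind of energy, the zero, the level and the medium that come with it.

Last, where does the step lead? The step has a -52.4 kcal/mol reaction energy between the minima at the two ends of the path, in electronic energy at B3LYP-D3(BJ)/def2-SVP in the gas phase. The path has a -54.4 kcal/mol reaction energy between the minima at the two ends of the path, in electronic energy at ωB97M-V/def2-TZVP//B3LYP-D3(BJ)/def2-SVP in the gas phase.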